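A synthetic chemist is handed this drawing and nothing else: `C[Si](C)(C)C[S@:2]([CH2:9][CH:4]=[CH2:5])=[O:6]>>C[Si](C)(C)C[S:2][O:6][CH2:5][CH:4]=[CH2:9]`.

The forecaster's first thought was that everything should happen in one motion around a ring of five atoms: S2, O6, C5, C4 and C9. The step drawn here, read from left to right, is a [2,3]-sigmatropic rearrangement of an allylic sulfoxide or selenoxide (the Mislow-Evans type).

The drawing is easy to read. On the left, S2 carries the trimethylsilylmethyl group, the oxygen O6 and the allyl chain, which is attached through C9. C9 is joined to C4, and C4 is double bonded to C5. On the right, O6 is bonded to C5, and the double bond of the chain now lies between C4 and C9. So C9-S2 breaks and C5-O6 forms. C5-C4 drops to a single bond, C4-C9 rises to a double bond and S2-O6 drops to a single bond, while sulfur and oxygen stay joined.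

How hard should that be? The forecaster judged the trimethylsilylmethyl group a spectator. It reasoned that this group should slightly strengthen the sulfur-carbon bond that has to break, so it should do nothing to lower the barrier. The forecaster thought that the unsubstituted allyl fragment would offer no extra stabilization for partial charges at C5 or C9. From these points the forecaster inferred a figure for the barrier.

The forecaster reasoned that sulfur is large and that its bond to carbon should lengthen considerably. It expected C9-S2 to be stretched well past a normal single bond and C5-O6 to be only partly formed. The forecaster pictured both bonds changing to similar extents. The forecaster assumed that the energy difference between the two sides would do little to move the saddle point, so the transition state should be central.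

Now the calculation. Unless something else is named, an energy here is an electronic energy at ωB97M-V/def2-TZVP on geometries from B3LYP-D3(BJ)/def2-SVP in the gas phase, and a barrier is counted from the reactant at its lowest located minimum. For the step as drawn it gives a barrier in electronic energy above the reactant at its lowest located minimum at ωB97M-V/def2-TZVP//B3LYP-D3(BJ)/def2-SVP in the gas phase that comes to 28.4 kcal/mol. The blind forecast of 24.0 kcal/mol for the barrier in electronic energy above the reactant at its lowest located minimum at ωB97M-V/def2-TZVP//B3LYP-D3(BJ)/def2-SVP in the gas phase came out 4.4 kcal/mol too low.

The sulfur end of the allyl chain comes up now. The path starts with C9-S2 at 1.88 Å at the reactant end of the path and reaches C9-S2 at 2.48 Å at the transition state. The forecast of 2.35 Å for C9-S2 came out 0.13 Å too short, which counts as a hit.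

On the oxygen side, the optimised saddle point has C5-O6 at 2.08 Å. The forecast of 2.05 Å for C5-O6 came out 0.03 Å too short, which counts as a hit. The product end brings C5-O6 at 1.43 Å at the product end of the path.

The structure at the saddle carries a single imaginary frequency of 268i cm-1. Of the stretching of the two forming and breaking bonds in the imaginary mode, C5-O6 makes up 72%.

The bond orders are of Wiberg's kind, in the IAO basis and the charges are IAO charges, at B3LYP-D3(BJ)/def2-SVP. The sulfur atom goes from a charge of 1.02 e on S2 at the reactant end of the path to a charge of 0.67 e on S2 at the transition state. The oxygen goes from a charge of -0.87 e on O6 at the reactant end of the path to a charge of -0.70 e on O6 at the transition state.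

The saddle point has C9-S2 with a bond order of 0.36 and C5-O6 with a bond order of 0.35. Around the rest of the ring stand C4-C9 with a bond order of 1.47, C5-C4 with a bond order of 1.48 and S2-O6 with a bond order of 1.15. Along the path the bonds change in one stage.

How far have the two bonds come at the saddle point? C5-O6 stands at 36% of its change in bond order at the transition state, and C9-S2 stands at 56% of its change in bond order. By this measure the two bonds have changed less evenly than the forecaster pictured, with C9-S2 further along. On average the two forming and breaking bonds stand at 46% of their change in bond order. The blind forecast that the transition state would be central holds: the saddle point is central.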